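What does one trifluoroacetyl group on a ring carbon do to the step that splits a nitroso-bearing three-membered ring into two molecules?

The trifluoroacetyl member starts from `O=C(C(F)(F)F)[C@@H:7]1[N:3]([N:9]=O)[CH2:5]1`, the hydrogen member from `O=[N:9][N:3]1[CH2:5][CH2:7]1`. In both, the ring holds N3, C5 and C7, and N3 carries the nitroso group through N9. The step of the trifluoroacetyl member is drawn as `O=C(C(F)(F)F)[C@@H:7]1[N:3]([N:9]=O)[CH2:5]1>>O=[N+:9]=[N-:3].O=C(C(F)(F)F)[CH:7]=[CH2:5]`. C5-N3 and C7-N3 break, C5-C7 rises to a double bond and N3-N9 rises to a double bond. The two members differ in the group on C7 alone, and C7 is an atom that loses a bond in this step. How high is the barrier with the group and with the hydrogen in its place? Which ring bond has come further at each transition state, and what charge sits on the reacting atoms there?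

The barriers come first. Unless something else is named, an energy here is an electronic energy at ωB97M-V/def2-TZVP on geometries from B3LYP-D3(BJ)/def2-SVP in the gas phase, and a barrier is counted from the reactant at its lowest located minimum. In the calculation, going from the hydrogen member to the trifluoroacetyl member raises the barrier in electronic energy above the reactant at its lowest located minimum at ωB97M-V/def2-TZVP//B3LYP-D3(BJ)/def2-SVP in the gas phase by 1.5 kcal/mol, from 29.3 kcal/mol to 30.8 kcal/mol. The same two members have a second pair of barriers: the barrier in electronic energy above the reactant at its lowest located minimum at B3LYP-D3(BJ)/def2-SVP in the gas phase for the hydrogen member, 25.6 kcal/mol, is higher than that for the trifluoroacetyl member, 23.1 kcal/mol.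

Now the transition states, where the bond orders are of Wiberg's kind, in the IAO basis and the charges are IAO charges, at B3LYP-D3(BJ)/def2-SVP. The group stands on C7. The bond to ask about next is C7-N3. In the optimised structures, C7-N3 at the transition state of the trifluoroacetyl member, 1.98 Å, is longer than that bond at the transition state of the hydrogen member, 1.67 Å. The other ring bond comes next: C5-N3 at the transition state of the hydrogen member, 2.02 Å, is longer than that bond at the transition state of the trifluoroacetyl member, 1.53 Å.

How does each member divide the work between its two ring bonds? C5-N3 is further along than C7-N3 at the transition state of the hydrogen member. For the other member, at the transition state of the trifluoroacetyl member, C7-N3 is further along than C5-N3. Where on the path does each saddle point stand? The transition state of the hydrogen member is central, and the transition state of the trifluoroacetyl member is early.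

Where does the step end? Both members give `[N-]=[N+]=O`, the one beside `C=C` and the other beside `C=CC(=O)C(F)(F)F`. Comparing the two sides of each reaction, the reaction energy in electronic energy between the separate, relaxed molecules of the two sides at ωB97M-V/def2-TZVP//B3LYP-D3(BJ)/def2-SVP in the gas phase for the trifluoroacetyl member, -25.9 kcal/mol, is lower than that for the hydrogen member, -21.8 kcal/mol.

What charge sits on the three ring atoms at these saddle points? At C7, where the group stands, the charge on C7 at the transition state of the hydrogen member, -0.15 e, and that at the transition state of the trifluoroacetyl member, -0.15 e, are about the same. At N3, the charge on N3 at the transition state of the hydrogen member, -0.22 e, is more negative than that at the transition state of the trifluoroacetyl member, -0.15 e. At C5, the charge on C5 at the transition state of the trifluoroacetyl member, -0.12 e, is more positive than that at the transition state of the hydrogen member, -0.18 e.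

Does the charge on C5 go along with the barrier here?

In this pair the lower barrier in electronic energy above the reactant at its lowest located minimum at ωB97M-V/def2-TZVP//B3LYP-D3(BJ)/def2-SVP in the gas phase goes with the more negative charge on C5 at the transition state.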